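`C[N-:9][N+:3]#[C:2]c1ccc(F)cc1.CO[C:8]#[CH:5]`

Two bonds have to be made: C2-C5 and N9-C8. Nothing has to break outright. I commit to that list and now check who carries what.

One reactant is `C[N-:9][N+:3]#[C:2]c1ccc(F)cc1`. Its chain of three heavy atoms runs C2, N3, N9. C2 carries the fluorophenyl ring and is drawn with a triple bond to N3. N3 bears the formal plus charge. N9 bears the formal minus charge and the methyl group. So the two ends of this chain are C2 and N9, and N3 stays between them.

The other reactant is `CO[C:8]#[CH:5]`. C8 carries the methoxy group. C5 carries the one hydrogen. C5-C8 is drawn as a triple bond. So this partner also offers two ends.

The labels fix the pairing. C2 meets C5, and N9 meets C8.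

The product is `CO[c:8]1[n:9](C)[n:3][c:2](-c2ccc(F)cc2)[cH:5]1`. I walk around its ring: N9, N3, C2, C5, C8, and back to N9. That makes five atoms. The methyl group is still on N9, the fluorophenyl ring is still on C2, and the methoxy group is still on C8. C5 still has its hydrogen. In the product C8 has three neighbours: the methoxy oxygen, N9 and C5. C2 also has three: N3, C5 and a carbon of the fluorophenyl ring. C2-N3 and C5-C8, drawn triple in the reactants, are ring bonds in the product. The formal charges are gone from the drawing.

The step drawn here, read from left to right, is a 1,3-dipolar cycloaddition of a nitrile imine to an alkyne.

Three things are open for me. Where on the path does the transition state lie? How high is it? Do the two new bonds change together or one after the other?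

I need my conventions now. Barriers are counted from the complex of the two partners; unless something else is named they are given in electronic energy, in the gas phase, at B3LYP-D3(BJ)/def2-SVP. Also, by bond order is meant the Wiberg bond order in the IAO basis.

I stop at a first point on the path. What I look at there is the pair of atoms in each new bond: C2 with C5, and N9 with C8. At 18% of the stretch of the path in which the bonds change the electronic energy at B3LYP-D3(BJ)/def2-SVP in the gas phase is 11.7 kcal/mol above the complex of the two partners, with C2-C5 at 2.34 Å (bond order 0.21), N9-C8 at 2.52 Å (0.15).

Now the height of the climb. The calculation gives an 11.7 kcal/mol barrier in electronic energy above the complex of the two partners at B3LYP-D3(BJ)/def2-SVP in the gas phase, with a 13.9 kcal/mol barrier in electronic energy above the complex of the two partners at ωB97M-V/def2-TZVP//B3LYP-D3(BJ)/def2-SVP in the gas phase beside it.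

Where does the saddle point sit? The transition state lies at 18% of the stretch of the path in which the bonds change. Judged by how far the bond changes have come, the transition state is early.

What shape does the path have? The path runs in one stage.

Next I ask where each new bond reaches its midway mark. C2-C5 is half changed at 42% of the stretch of the path in which the bonds change, and N9-C8 is half changed at 56% of that stretch.

I move on to one more point, close to the far edge of the stretch. I look at the same two pairs of atoms again, the ones that close the ring. At 97% of the stretch of the path in which the bonds change the electronic energy at B3LYP-D3(BJ)/def2-SVP in the gas phase is 90.8 kcal/mol below the complex of the two partners, with C2-C5 at 1.48 Å (bond order 1.22), N9-C8 at 1.46 Å (1.12).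

One caution: at 97% of that stretch the path is not yet at its end: the energy there lies 22.0 kcal/mol above the minimum at the product end of the path. The whole path has a reaction energy in electronic energy between the minima at the two ends of the path at B3LYP-D3(BJ)/def2-SVP in the gas phase that comes to -112.8 kcal/mol.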